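`[BH3-:3][NH3+:8].C[C:2](c1ccoc1)=[O:5]`

Notes to self on this one. On the ketone side, C2 is the carbonyl carbon: it carries a methyl group and a furan ring, it is doubly bonded to O5, and it has no hydrogen as drawn. The ring is attached to C2 through a ring carbon that has no bond to the ring oxygen. That furan ring has five atoms, four carbons and one oxygen, and the acetyl group is its only substituent. The other partner is ammonia borane: B3 is a boron with three hydrogens, H3 among them, and N8 is a nitrogen with three hydrogens, H8 among them. B3 and N8 are bonded to each other, and as drawn B3 bears the formal minus charge and N8 the formal plus.

The whole reaction as drawn: `[BH3-:3][NH3+:8].C[C:2](c1ccoc1)=[O:5]>>[BH2:3][NH2:8].C[C@H:2](c1ccoc1)[OH:5]`.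

What has to change, reading across the arrow? H3 starts on B3 and ends on C2. H8 starts on N8 and ends on O5. B3-H3 breaks, H3-C2 forms, H8-N8 breaks and H8-O5 forms, all in the same step. That makes two bonds formed and two broken, and C2-O5 drops to a single bond. The two hydrogens leave neighbouring atoms of one partner and arrive on neighbouring atoms of the other.

What comes out? One product is `[BH2:3][NH2:8]`: boron and nitrogen keep two hydrogens each, the formal charges are gone, and the boron-nitrogen link is a single line on both sides of the arrow. The other is the secondary alcohol `C[C@@H:2]([OH:5])c1ccoc1`. In it C2 carries four different groups: the methyl group, the furan ring, the former H3 and the hydroxyl oxygen O5, which now holds the former H8. C2 is thus a stereocentre, drawn as one configuration. None of the bonds inside the furan ring or the methyl group changes as drawn.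

Each number in a solvent rests on single points at the gas-phase geometries, in electronic energy at B3LYP-D3(BJ)/def2-SVP, and is set against the gas phase; the barrier is counted from the complex of the two partners; up to 0.5 kcal/mol counts as about the same.

The calculation gives a barrier of 16.9 kcal/mol in the gas phase.

In acetonitrile the conductor-like model raises the barrier by 4.1 kcal/mol and SMD raises it by 5.5 kcal/mol.

In toluene the conductor-like model raises the barrier by 2.3 kcal/mol and SMD raises it by 2.8 kcal/mol.

Of the two solvents in the conductor-like model, acetonitrile gives the higher barrier, by 1.8 kcal/mol.

Charges are IAO charges.

The named atoms are H3 on boron B3, H8 on nitrogen N8, the carbonyl carbon C2 and the carbonyl oxygen O5: B3-H3 breaks, H8-N8 breaks, H3-C2 forms, H8-O5 forms, and C2-O5 drops to a single bond.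

The named atoms bear about as much charge, whatever its sign, at the transition state as at the reactant end of the path.

In every 100 steps computed alike whose named atoms bear about as much charge, signs aside, at the transition state, acetonitrile in the conductor-like model lowers the barrier in 47, raises it in 18 and leaves it about the same in 35: this step belongs to the 18 with the higher barrier; in SMD acetonitrile raises this step's barrier.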